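Which bonds change in the step `C[CH2:4][CH:3](C=O)[CH2:5][CH3:9]>>C/[CH:4]=[CH:3]/C=O.[CH2:9]=[CH2:5].[H][H]`, and what does its barrier come to? The bonds change in a ring of six reacting atoms at the saddle point, in the sequence H4, C4, C3, C5, C9, H9, with H9 closing on H4. In this step, as in every member of its class, a hydrogen-hydrogen bond forms, a carbon-carbon bond breaks, two carbon-hydrogen bonds break and two carbon-carbon single bonds become double bonds; the members are steps that start from one molecule, all from two public data sets and recomputed here. For the class it counts which bonds change and which of them share an atom, nothing else in the molecule; no member has more than 8 non-hydrogen atoms.

The reactant is an open-chain aldehyde of six carbons. Its branch carbon C3 carries the formyl group, one hydrogen and two ethyl groups. One ethyl group is joined through its methylene carbon C4, which bears a methyl group, H4 and one further hydrogen. The other is joined through its methylene carbon C5, which bears two hydrogens and is bonded to the methyl carbon C9; C9 bears H9 and two further hydrogens. H4 and H9 stand on carbons that share no bond, with C3 and C5 between them in the skeleton. The step starts from this one molecule and gives three. C4-H4, C3-C5 and C9-H9 break. H4-H9 forms and is the bond of a separate hydrogen molecule. C5-C9 rises to a double bond in ethene, where C5 and C9 each bear two hydrogens. C4-C3 rises to a double bond in an unsaturated aldehyde, with the methyl and formyl groups drawn trans across it; C4 bears the methyl group and one hydrogen, and C3 bears the formyl group and one hydrogen.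

B3LYP-D3(BJ)/def2-SVP for energies, geometries and harmonic frequencies alike, an ideal gas at 298.15 K and 1 atm; in this class one molecule passes through the saddle point, and barriers count from the minimum at the reactant end of the path. A free energy of activation holds more than the electronic barrier: the changes in zero-point energy and thermal enthalpy, and the entropy change times minus the temperature. In free energy the barrier of this step reads 77.5 kcal/mol, in electronic energy 85.6 kcal/mol: they differ by the correction, -8.1 kcal/mol. By itself the entropy term is -0.7 kcal/mol: on one molecule's way to the saddle point, translation and nearly all rotation stay as they were. 32 of this class's steps give a median correction of -7.0 kcal/mol; their middle four fifths span -8.3 kcal/mol to -5.2 kcal/mol; the step told here lies inside that range. The rule to carry over: electronic barrier less 7.0 kcal/mol gives the barrier in free energy, within 1.8 kcal/mol for at least four in five counted steps. Here: 85.6 kcal/mol less 7.0 kcal/mol leaves 78.6 kcal/mol, against 77.5 kcal/mol computed: 1.1 kcal/mol apart, inside the margin. With the geometries unchanged, a better level, ωB97M-V/def2-TZVP, gives this step an electronic barrier of 94.2 kcal/mol.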